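`CCC/[C:3](=[CH:4]/[CH-:1][N+:8](C)=[CH2:10])[CH3:6]`

Start with the two bonds this step has to change: H6-C10 has to form and H6-C6 has to break. Here is the reaction as drawn, and keep it in front of you as we go: `CCC/[C:3](=[CH:4]/[CH-:1][N+:8](C)=[CH2:10])[CH3:6]>>CCC[C:3](/[CH:4]=[CH:1]\[N:8](C)[CH3:10])=[CH2:6]`. As drawn, from left to right, this step is a [1,6] shift of hydrogen from a methyl group, cis to the dipole on the far carbon of the vinyl group, to the methylene end of a vinyl azomethine ylide, giving an N-methyl-1-aminodiene.

Now read the left-hand side with me. C3 carries a propyl chain and the methyl carbon C6, and you can see it doubly bonded to C4. C4 is joined to C1, which bears the negative formal charge. C1 is joined to N8, which bears the positive formal charge, carries a methyl group and is doubly bonded to C10, the methylene end. Six atoms lie in that chain, C6, C3, C4, C1, N8 and C10, and H6 has to go from one end to the other.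

Now the right-hand side. You find no formal charges there, and the former H6 stands on C10, which is a second methyl carbon on N8. Walk along the chain and you can do the rest of the bookkeeping yourself: C6-C3 rises to a double bond, C3-C4 drops to a single bond, C4-C1 rises to a double bond and N8-C10 drops to a single bond.

That much you can read from the drawing. For the energies you need the calculation, so let me fix its terms. What follows is electronic energy at B3LYP-D3(BJ)/def2-SVP in the gas phase, with each barrier counted from the minimum at the reactant end of the path, wherever nothing else is named. The bond orders are of Wiberg's kind, in the IAO basis and the charges are IAO charges. The path runs in one stage.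

Look at H6 and its two carbons, C6 and C10. In the calculation, the point at 1% of the stretch of the path in which the bonds change has an electronic energy at B3LYP-D3(BJ)/def2-SVP in the gas phase of 0.9 kcal/mol above the minimum at the reactant end of the path, with 1.98 Å for H6-C10 (bond order 0.09), 1.13 Å for H6-C6 (0.85).

Where does the transition state lie? 44% of the stretch of the path in which the bonds change lies before the transition state.

How high is it? The climb comes out as a 3.7 kcal/mol barrier above the minimum at the reactant end of the path, in electronic energy at B3LYP-D3(BJ)/def2-SVP in the gas phase. Beside it stands a 6.7 kcal/mol barrier above the minimum at the reactant end of the path, in electronic energy at ωB97M-V/def2-TZVP//B3LYP-D3(BJ)/def2-SVP in the gas phase.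

And how far have the bonds come there? Judged by how far the bond changes have come at the transition state, 34% on average (under 40% early, over 60% late), the transition state is early; the per cent of the stretch says where it lies on the way, which is another measure.

Move on along the path and look again at H6-C10 and H6-C6. On the computed path, the point at 52% of the stretch of the path in which the bonds change has an electronic energy at B3LYP-D3(BJ)/def2-SVP in the gas phase of 2.3 kcal/mol above the minimum at the reactant end of the path, with 1.39 Å for H6-C10 (bond order 0.51), 1.40 Å for H6-C6 (0.42).

From the point at 52% of that stretch the energy has 24.6 kcal/mol yet to fall to the minimum at the product end of the path. The calculation gives a reaction energy of -22.3 kcal/mol between the minima at the two ends of the path, in electronic energy at B3LYP-D3(BJ)/def2-SVP in the gas phase.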